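The bonds to be made and broken are read from the labelled reaction, `CO[C:8]1=[N:3][C@H:4](O[Si](C)(C)C)[CH2:7]1>>CO[C:8](/[N:3]=[CH:4]/O[Si](C)(C)C)=[CH2:7]`. As drawn, from left to right, this step is a four-electron ring opening of a 1-azetine. One bond breaks: C7-C4, the ring bond between the methylene carbon and the carbon that carries the silyl ether oxygen. No bond forms between atoms that stand apart in the reactant. The three remaining ring bonds stay in place and change in order. C7-C8 rises to a double bond, N3-C4 rises to a double bond, and C8-N3 drops to a single bond. The reactant, `CO[C:8]1=[N:3][C@H:4](O[Si](C)(C)C)[CH2:7]1`, is a four-membered ring of C8, N3, C4 and C7, with its one double bond between C8 and N3. The product, `[CH2:7]=[C:8](/[N:3]=[CH:4]/O[Si](C)(C)C)OC`, is an open chain that runs C7, C8, N3, C4, with two double bonds joined through the single bond C8-N3. Reactant and product are isomers: every atom is kept, no hydrogen moves, and neither structure carries a formal charge.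

C4, one end of the breaking bond, bears a trimethylsilyloxy group and one hydrogen, and both stay on it in the product. In the reactant, C4 is drawn as a stereocentre, with N3 and C7 as its ring neighbours. In the product it is a stereocentre no longer: it is bonded to N3, the oxygen of that group and the hydrogen. C7, the other end of the breaking bond, bears two hydrogens and no other group, and it ends as the methylene terminus of the chain. C8 is bonded to C7 and bears a methoxy group, which it keeps; in the product, C8 carries that group, N3 and the double bond to C7. N3, bonded to C4 and to C8, bears no substituent on either side of the arrow. The two oxygen substituents flank the nitrogen: the methoxy group on C8 stands on one side of N3, and the trimethylsilyloxy group on C4 stands on the other.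

At B3LYP-D3(BJ)/def2-SVP in the gas phase: electronic energies, counted from the minimum at the reactant end of the path; a bond's progress is the share made of its change in Wiberg bond order between the path's two ends. The step has a barrier of 23.2 kcal/mol and a reaction energy of -7.2 kcal/mol. The saddle point in numbers: C7-C4 2.11 Å (bond order 0.51). The 284 steps of its class, computed alike, have a median of 46% for how far the breaking bond has come at the saddle point, and eight of ten lie between 44% and 50%; here it is 50%: this step lies at the upper edge of that span, within a point of its end. These steps split at their median reaction energy, -6.2 kcal/mol: the more downhill half has its saddle points at a median of 45%, the other half at 47%: in this class the bonds have come less far at the saddle points of the more downhill steps; this step is of the more downhill half. Its class beside two others computed alike, in the order of their median reaction energies; each gives that median and the median of how far the bonds have come at the saddle points: a 1,3-dipolar cycloaddition of an azomethine ylide to an alkyne, 123 steps: -67.2 kcal/mol, 21%; a Wolff rearrangement, 90 steps: -23.2 kcal/mol, 40%; this step's class, 284 steps: -6.2 kcal/mol, 46%. On a next step of this step's class allow for 4 points to either side of the class's median: eight of ten or more of its steps lie within that; less far the more downhill that next step is. At the more reliable ωB97M-V/def2-TZVP the median reaction energy for the Wolff rearrangement would be about -33 kcal/mol in place of -23.2 kcal/mol.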